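Two bonds have to be broken in `Clc1cccc([C:4]2=[CH:7][C@@H:2]3O[C@H:6]2[CH:5]=[CH:3]3)c1>>Clc1cccc([C:4]#[CH:7])c1.o1[cH:2][cH:3][cH:5][cH:6]1`: C2-C7 and C6-C4. No bond has to be made between atoms that are unbonded in the reactant. The step drawn here, read from left to right, is a retro-Diels-Alder loss of an alkyne from a 7-oxanorbornadiene to a furan. The reactant `Clc1cccc([C:4]2=[CH:7][C@H:2]3[CH:3]=[CH:5][C@@H:6]2O3)c1` is bicyclic. The carbon atoms C2, C3, C5, C6, C4 and C7 make up a six-membered ring, and an unlabelled oxygen atom bridges C2 and C6. This bridge divides the skeleton into two five-membered rings, each containing the oxygen atom, C2 and C6: one runs through C3 and C5, the other through C7 and C4. C2 and C6 are the bridgehead atoms, and each carries one hydrogen atom. The two carbon-carbon double bonds of the reactant are C3-C5 and C4-C7. C3 and C5 each carry one hydrogen atom, and so does C7. C4 carries the one substituent of the skeleton, a phenyl ring with a chlorine atom meta to the point of attachment. With C2-C7 and C6-C4 broken, the bicycle separates into two molecules. The five-membered ring through C3 and C5 stays intact and becomes the furan `[cH:5]1[cH:3][cH:2]o[cH:6]1`: C2-C3 and C5-C6 each rise to a double bond, and C3-C5 drops to a single bond. C2 and C6 are now the ring carbons bonded to oxygen, each with its hydrogen atom. In the other fragment, C4-C7 rises to a triple bond, which gives the alkyne `[CH:7]#[C:4]c1cccc(Cl)c1`, with the chlorophenyl ring on C4 and a hydrogen atom on C7. Electronic energies in the gas phase, barriers from the reactant at its lowest located minimum; both levels on geometries from B3LYP-D3(BJ)/def2-SVP. At B3LYP/def2-SVP this step's barrier is 34.7 kcal/mol, at B3LYP-D3(BJ)/def2-SVP 35.2 kcal/mol: a move by +0.5 kcal/mol. Its class, 153 steps computed alike, has a median of -0.1 kcal/mol for that change, with eight of ten from -0.5 kcal/mol to +0.7 kcal/mol: this step lies inside that span. A small median move, -0.1 kcal/mol: on a next step of this class computed alike allow for 0.8 kcal/mol around the barrier at B3LYP/def2-SVP with the median added: so near the sum came to the barrier at B3LYP-D3(BJ)/def2-SVP in eight of ten or more of these steps. This step's own sum, 34.6 kcal/mol, misses its barrier at B3LYP-D3(BJ)/def2-SVP by 0.6 kcal/mol: within the allowance.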